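Which end of the dicyano alkene does the oxygen of the nitrone take up, and what distinguishes the two transition states that result?

The case is a cycloaddition between `C/[CH:4]=[N+:8](/C)[O-:3]` and `N#C[C:6](C#N)=[CH2:5]`. The nitrone offers two termini, the oxygen O3 with its formal negative charge and the carbon C4, which carries a methyl group and a hydrogen; N8 lies between them. The alkene offers an unsubstituted methylene end, C5, and a carbon that bears both cyano groups, C6. Either way a five-membered ring closes, and the fork lies in the pairing of the termini. On the substituted carbon at carbon path, C4-C6 forms and O3-C5 forms, which gives `C[C@@H:4]1[N:8](C)[O:3][CH2:5][C:6]1(C#N)C#N`, with the dicyano carbon next to C4. On the substituted carbon at oxygen path, C4-C5 forms and O3-C6 forms, which gives `C[C@@H:4]1[CH2:5][C:6](C#N)(C#N)[O:3][N:8]1C`, with the dicyano carbon attached to the ring oxygen. In both, C4-N8 drops to a single bond, and the alkene double bond does likewise.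

Three questions are open. How far has each new bond come at each saddle point? How high is each barrier from the common zero? And which property of the reacting atoms goes along with the barrier?

The geometries come first. A note on conventions is needed here: charges are IAO charges and bond orders are Wiberg bond orders in the IAO basis, at B3LYP-D3(BJ)/def2-SVP. The optimised saddle point has lengths of 2.53 Å for C4-C6 and 1.63 Å for O3-C5 at the transition state of the substituted carbon at carbon path. As for the progress of the two bonds, O3-C5 is further along than C4-C6 at the transition state of the substituted carbon at carbon path, and along the reaction coordinate the transition state of the substituted carbon at carbon path is central. Turning to the rival, the calculation finds lengths of 2.01 Å for C4-C5 and 2.41 Å for O3-C6 at the transition state of the substituted carbon at oxygen path. Here C4-C5 is further along than O3-C6 at the transition state of the substituted carbon at oxygen path, and the transition state of the substituted carbon at oxygen path is early.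

Now the energies, for which barriers are counted from the separated molecules; unless something else is named they are given in electronic energy, in the gas phase, at ωB97M-V/def2-TZVP//B3LYP-D3(BJ)/def2-SVP. In the calculation, from the substituted carbon at oxygen path to the substituted carbon at carbon path the barrier in electronic energy above the separated molecules at ωB97M-V/def2-TZVP//B3LYP-D3(BJ)/def2-SVP in the gas phase goes down by 7.6 kcal/mol, from 6.5 kcal/mol to -1.1 kcal/mol. On that basis the substituted carbon at carbon path is favoured over the substituted carbon at oxygen path, of the paths computed. The products can be set side by side as well: the reaction energy in electronic energy between the separate, relaxed molecules of the two sides at ωB97M-V/def2-TZVP//B3LYP-D3(BJ)/def2-SVP in the gas phase on the substituted carbon at oxygen path, -27.6 kcal/mol, is higher than that on the substituted carbon at carbon path, -30.3 kcal/mol. The geometry's own level offers a second view of the barriers, in which the barrier in electronic energy above the separated molecules at B3LYP-D3(BJ)/def2-SVP in the gas phase on the substituted carbon at oxygen path, -0.8 kcal/mol, is higher than that on the substituted carbon at carbon path, -4.5 kcal/mol.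

What remains is the distribution of charge over the nitrone termini at the two saddle points. For the carbon terminus, the charge on C4 at the transition state of the substituted carbon at carbon path, 0.05 e, is more positive than that at the transition state of the substituted carbon at oxygen path, -0.03 e. For the oxygen terminus, the charge on O3 at the transition state of the substituted carbon at carbon path, -0.34 e, is more positive than that at the transition state of the substituted carbon at oxygen path, -0.37 e. On the alkene side, the computed structure of one path carries C6 with a charge of -0.23 e at the transition state of the substituted carbon at carbon path and C5 with a charge of -0.09 e. The other path has C6 with a charge of -0.09 e at the transition state of the substituted carbon at oxygen path and C5 with a charge of -0.25 e. Does the charge on C4 go along with the barrier in this pair?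

In this pair the lower barrier in electronic energy above the separated molecules at ωB97M-V/def2-TZVP//B3LYP-D3(BJ)/def2-SVP in the gas phase goes with the more positive charge on C4 at the transition state.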